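`C/[N:7]=[N+:1](\C)[N-:9]C(=O)C(F)(F)F.c1csc([C:2]#[CH:8])c1>>C[N:7]1[N:1](C)[N:9](C(=O)C(F)(F)F)[CH:8]=[C:2]1c1cccs1`

`CC(=O)[N-:9]/[N+:1](C)=[N:7]/C.c1csc([C:2]#[CH:8])c1>>CC(=O)[N:9]1[N:1](C)[N:7](C)[C:2](c2cccs2)=[CH:8]1`

Each of the two reactions drawn here, read from left to right, is a 1,3-dipolar cycloaddition of an azimine to an alkyne.

One thing differs between the two azimines: the acyl group on N9, a trifluoroacetyl group in the trifluoroacetyl member and an acetyl group in the acetyl member. Either way its carbonyl carbon is bonded directly to N9, and beyond that carbon stands a trifluoromethyl group in the trifluoroacetyl member and a methyl group in the acetyl member. The rest of the drawings is shared. Each azimine is an open chain of three nitrogens, N7, N1 and N9, with one methyl group on N7 and another on the central N1. N1 carries the positive formal charge and N9 the negative one. The partner in both members is the same terminal alkyne on a thiophene ring: C2 is the alkyne carbon bonded to the ring, next to its sulfur, and C8 is the end carbon with its hydrogen.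

Both members, same bond changes: N7-C2 forms and N9-C8 forms, two new bonds, and no bond is drawn as breaking. N7-N1 drops to a single bond. C2-C8 is triple in the alkyne and double in the product. The changed group therefore sits on N9, an atom that takes on a new bond.

Each product is a neutral ring of five atoms, N7, N1, N9, C8 and C2. The thienyl group stays on C2, the hydrogen on C8, the methyl groups on N7 and N1, and the acyl group on N9.

The numbers compared are electronic energies at B3LYP-D3(BJ)/def2-SVP; both media use one set of geometries, optimised in the gas phase; gaps of 1.0 kcal/mol or less are left uncalled; either member's barrier starts from the separated molecules.

The trifluoroacetyl member comes to a barrier of 5.3 kcal/mol in the gas phase, the acetyl member to one of 5.1 kcal/mol; with 0.2 kcal/mol between the two, the barriers are too close to call.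

The trifluoroacetyl member's barrier stands at 11.4 kcal/mol and the acetyl member's at 8.6 kcal/mol in a conductor-like polarizable continuum model of acetonitrile, a gap of 2.8 kcal/mol with the acetyl member as the lower.

Between the gas phase and the conductor-like model of acetonitrile the two barriers move by +6.1 kcal/mol (the trifluoroacetyl member) and +3.5 kcal/mol (the acetyl member); the acetyl member's barrier less the trifluoroacetyl member's makes a gap of -0.2 kcal/mol before the change and of -2.8 kcal/mol after, a move of 2.6 kcal/mol.

For the 354 pairs counted in this class, which 297 reactions make up, the median size of a barrier's move is 3.7 kcal/mol, that of a gap's move 1.1 kcal/mol; 2.1 kcal/mol or less is the move of eight gaps in ten; where the gap is called in the gas phase, in 213 pairs, the order holds in the conductor-like model of acetonitrile in 173, turns in 2 and is too close to call in 38; the class's count takes in this pair too.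

As for a further pair of this class, the gap in the conductor-like model of acetonitrile is estimated as the gap in the gas phase, plus or minus 2.1 kcal/mol in eight cases of ten; against a gap's 1.1 kcal/mol, a barrier's own median move is 3.7 kcal/mol: twice as much or more; these numbers are on the change of medium alone, not on how true the continuum model is.

Worked on this pair: a move of 2.6 kcal/mol, beyond the allowance of 2.1 kcal/mol; in the gas phase the two are too close to call; in the conductor-like model of acetonitrile the acetyl member has the lower barrier.

How often such an estimate holds was counted on some computed cases of the class; for further cases it may hold less often.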